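In `[H]/N=[C:6](\C)[O:8][N:7]=[C:9](C)C>>[H]/N=[C:6](\C)[N+:7]([O-:8])=[C:9](C)C`, C6-N7 has to be made and C6-O8 has to be broken. The steps classed with this one are steps that start from one molecule, taken from two public data sets and computed anew; they share one pattern of bonds with it: a carbon-nitrogen bond forms and a carbon-oxygen bond breaks. The sorting looks at the changing bonds and at which of them share an atom, at nothing beyond in the molecule; the members hold up to 10 non-hydrogen atoms.

The reactant is a neutral open chain with no ring, and O8 stands in the middle of it, bonded to C6 on one side and to N7 on the other. That places C6 and N7 two bonds apart, with O8 as the only atom between them. C6 is an imine carbon: besides O8, it carries a methyl group and a double bond to a nitrogen that bears one hydrogen. N7 is an oxime nitrogen with a double bond to C9, and C9 carries two methyl groups, which gives that end of the chain the skeleton of acetone oxime. No atom in this drawing bears a formal charge.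

The product is a nitrone with an imine group on its nitrogen. What is new in it is the direct link between C6 and N7. C6 now bears N7 where it bore O8. N7 now has three neighbours and a formal positive charge, and O8, bonded to N7 alone, has a formal negative charge.

B3LYP-D3(BJ)/def2-SVP for energies, geometries and harmonic frequencies alike, an ideal gas at 298.15 K and 1 atm; in this class one molecule passes through the saddle point, and barriers count from the minimum at the reactant end of the path. Three terms lead from the electronic barrier to the free energy of activation: zero-point energy, thermal enthalpy, and minus the temperature times the entropy, each as a change. -1.8 kcal/mol: that is the correction of this step, whose barrier is 50.7 kcal/mol in electronic energy and 48.9 kcal/mol in free energy. 111 of this class's steps give a median correction of -1.6 kcal/mol; their middle four fifths span -2.4 kcal/mol to -0.5 kcal/mol; the step told here lies inside that range. An estimate for a further step of the class: its electronic barrier with 1.6 kcal/mol taken off, give or take 1.1 kcal/mol; at least four counted steps in five bear that out. 50.7 kcal/mol less 1.6 kcal/mol leaves 49.1 kcal/mol; computed: 48.9 kcal/mol; the gap, 0.2 kcal/mol, lies inside the margin.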